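`C[Si:3](C)(C)[C:7](c1ccco1)=[O:9]`

On the carbon C7 of `C[Si:3](C)(C)[C:7](c1ccco1)=[O:9]>>C[Si:3](C)(C)[O:9][C:7]c1ccco1` sit a trimethylsilyl group, joined through Si3, and a furan ring, joined through the ring carbon next to the ring oxygen; C7 also carries a double bond to O9.

The step drawn here, read from left to right, is a 1,2-shift of silicon from carbon to oxygen in an acylsilane.

What does each reacting atom bear in the reactant `C[Si:3](C)(C)[C:7](=[O:9])c1ccco1`? Si3 has four carbon neighbours: the three methyl groups and C7. C7 has three neighbours, namely Si3, O9 and the furan carbon, and it carries no hydrogen. O9 is bonded to C7 alone. The molecule is drawn with no formal charge on any atom.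

Which bonds change between these atoms? Si3-C7 breaks and Si3-O9 forms. C7-O9 drops to a single bond. The three methyl groups stay on Si3 throughout the drawn change. The furan ring, with its four carbons and one oxygen, appears on both sides with its bonds as drawn, and its link to C7 stands on both sides too.

What is new in the product `C[Si:3](C)(C)[O:9][C:7]c1ccco1`? The new bond is Si3-O9, and O9 now bridges Si3 and C7. C7 is drawn with two single bonds, one to O9 and one to the furan carbon, and with neither hydrogen nor formal charge. Si3 now bears its three methyl groups and O9.

Both barriers are electronic energies in the gas phase, counted from the reactant at its lowest located minimum, on geometries from B3LYP-D3(BJ)/def2-SVP.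

This step's barrier is 36.5 kcal/mol at B3LYP-D3(BJ)/def2-SVP and 29.7 kcal/mol at ωB97M-V/def2-TZVP: it moves by -6.8 kcal/mol. Its class, 81 steps computed alike, has a median of -7.1 kcal/mol for that change, with eight of ten from -7.7 kcal/mol to -6.7 kcal/mol: this step lies inside that span. In eight of ten or more of these steps the class's median, added to the barrier at B3LYP-D3(BJ)/def2-SVP, gave the barrier at ωB97M-V/def2-TZVP to within 0.6 kcal/mol: on a next step of the class computed alike allow for that much. This step's own sum, 29.4 kcal/mol, misses its barrier at ωB97M-V/def2-TZVP by 0.3 kcal/mol: within the allowance; without the median added the miss is 6.8 kcal/mol; this step is itself among the 81 steps counted.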